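The forecaster saw the structures, the bonds that change, the level, the medium and the questions; it saw no number of the calculation. The step as it saw it: `C[Si](C)(C)C[c:9]1[n:3][n:10][cH:2][n:4][n:8]1.[CH:1]#[CH:11]>>C[Si](C)(C)C[C@:9]12[N:3]=[N:10][C@H:2]([N:4]=[N:8]1)[CH:11]=[CH:1]2`. The step drawn here, read from left to right, is a Diels-Alder reaction of an azine with an alkyne. Partner A is `C[Si](C)(C)C[c:9]1[n:3][n:10][cH:2][n:4][n:8]1`, which bears C2, N3, N4, N8, C9 and N10, and partner B is `[CH:1]#[CH:11]`, which bears C1 and C11.

Reading the drawing: the ring of partner A runs C9, N3, N10, C2, N4, N8 and back to C9. C9 carries the trimethylsilylmethyl group and C2 carries a hydrogen. Two bonds form, C9-C1 and C2-C11, and a bridged bicycle results. In the product as drawn, N3-N10 and N8-N4 each rise to a double bond, while C9-N3, C9-N8, N4-C2 and N10-C2 each drop to a single bond. C1-C11 is drawn as a double bond there.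

Now the forecaster's line of thought. The forecaster judged partner B a weak partner for this ring. It reasoned that an unpolarized alkyne with low-lying orbitals would send only a modest flow of electrons into the nitrogen-rich ring. The trimethylsilylmethyl group was expected to act as a mild donor and to push the barrier up a little further. The forecaster reasoned that this weak alkyne had to be weighed against a strong inverse-demand diene, and it concluded on a single figure for the barrier. For the geometry, the forecaster thought C2 the more accessible end because it carried only hydrogen. It expected C2-C11 to be shorter than C9-C1 at the saddle point, with both new bonds still long. The forecaster expected an early transition state, with the nitrogen-nitrogen bonds still some way from double bonds and the alkyne carbons still close to linear.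

On to the calculation. It locates a saddle point with a single imaginary frequency of 511i cm-1, and the path has a single stage. The optimised structure has a C9-C1 distance of 2.20 Å at the transition state. The forecast of 2.32 Å for C9-C1 is 0.12 Å longer than the calculated value and counts as a hit. At the unsubstituted end of the ring, the structure has a C2-C11 distance of 2.13 Å. The forecast of 2.20 Å for C2-C11 is 0.07 Å longer than the calculated value and counts as a hit. For scale, the product carries a C9-C1 distance of 1.49 Å at the product end of the path and a C2-C11 distance of 1.49 Å. Back at the saddle point, C9-C1 makes up 43% of the stretching of the two forming bonds in the imaginary mode, and C2-C11 makes up 57% of the stretching of the two forming bonds in the imaginary mode.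

Next, how far the bonds have come. Charges are IAO charges and bond orders are Wiberg bond orders in the IAO basis, at B3LYP-D3(BJ)/def2-SVP. Starting with the forming pair, the bond order of C9-C1 at the transition state, 0.31, and that of C2-C11, 0.34, are about the same. The nitrogen-nitrogen bonds of the ring show a bond order of 1.59 for N8-N4 at the transition state and a bond order of 1.60 for N3-N10. The alkyne link shows a bond order of 2.55 for C1-C11. Around C9 the ring has a bond order of 1.22 for C9-N8 and a bond order of 1.22 for C9-N3. Around C2 it has a bond order of 1.25 for N4-C2 and a bond order of 1.24 for N10-C2. Measured along the path, C9-C1 stands at 30% of its change in bond order, and C2-C11 stands at 33% of its change in bond order. The two forming bonds have made 31% of their change in bond order on average. The blind forecast that the transition state would be early holds: the saddle point is early.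

A note on the orbitals of the two partners: the gap from the HOMO of partner B to the LUMO of partner A at B3LYP-D3(BJ)/def2-SVP, 5.1 eV, is smaller than the gap from the HOMO of partner A to the LUMO of partner B at B3LYP-D3(BJ)/def2-SVP, 7.3 eV.

Now the energies: unless something else is named, barriers are counted from the complex of the two partners and given in electronic energy, in the gas phase, at M06-2X/def2-TZVP//B3LYP-D3(BJ)/def2-SVP. Between the two ends, the calculation has a reaction energy that comes to -32.7 kcal/mol between the minima at the two ends of the path, in electronic energy at M06-2X/def2-TZVP//B3LYP-D3(BJ)/def2-SVP in the gas phase. For the height of the climb, one set of structures, the saddle point and the minima on both sides as optimised at B3LYP-D3(BJ)/def2-SVP, gives a barrier in electronic energy above the complex of the two partners in the gas phase of 18.8 kcal/mol at B3LYP-D3(BJ)/def2-SVP, 20.8 kcal/mol at M06-2X/6-311+G(d,p), 15.2 kcal/mol at PBE0-D3(BJ)/def2-SVP, 23.8 kcal/mol at ωB97X-D/def2-TZVP and 21.2 kcal/mol at M06-2X/def2-TZVP. The blind forecast of 22.0 kcal/mol for the barrier in electronic energy above the complex of the two partners at M06-2X/def2-TZVP//B3LYP-D3(BJ)/def2-SVP in the gas phase lies 0.8 kcal/mol over the calculated value and counts as a hit.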